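Notes to self on the hydrogen transfer `C[CH:5]=[O:2].C/N=[CH:1]/[OH:9]>>CN=[C:1]=[O:9].C[CH2:5][OH:2]`.

Start with what the drawings show. In `C[CH:5]=[O:2]` the carbonyl carbon C5 carries a methyl group and one hydrogen of its own, and it is double-bonded to O2. In `C/N=[CH:1]/[OH:9]` the carbon C1 sits between a nitrogen that bears a methyl group and the hydroxyl oxygen O9. C1 holds H1, and O9 holds H9. The products are `CN=[C:1]=[O:9]` and `C[CH2:5][OH:2]`, so both hydrogens end up on the former aldehyde.

Bond bookkeeping, four items plus two. C5-H1 forms. O2-H9 forms. H1-C1 breaks. H9-O9 breaks. C1-O9 rises to a double bond, and C5-O2 drops to a single bond. Tracing C1, H1, C5, O2, H9, O9 and back to C1 gives the ring of six reacting atoms that the transition state has.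

Questions to carry along the path. Where in the stretch of bond changes does the transition state lie? Do the two new bonds to hydrogen change as a pair or one by one? How high is the top, and where does the energy stand near the product end?

Two conventions are needed for what comes next. On terms, by bond order is meant the Wiberg bond order in the IAO basis. On energies, unless something else is named, an energy here is an electronic energy at B3LYP-D3(BJ)/def2-SVP in the gas phase, and a barrier is counted from the complex of the two partners.

Location of the top: the calculation finds that the transition state lies at 38% of the stretch of the path in which the bonds change. For the height of that top the calculation gives a barrier of 30.1 kcal/mol in electronic energy above the complex of the two partners at B3LYP-D3(BJ)/def2-SVP in the gas phase. Single points on the same geometries give a barrier of 36.9 kcal/mol in electronic energy above the complex of the two partners at ωB97M-V/def2-TZVP//B3LYP-D3(BJ)/def2-SVP in the gas phase.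

Now walk past the top and look at both hydrogens, each between its old and its new partner. The thing to check is how H1 stands between C1 and C5, and how H9 stands between O9 and O2. According to the calculation, at 49% of the stretch of the path in which the bonds change the electronic energy at B3LYP-D3(BJ)/def2-SVP in the gas phase is 22.8 kcal/mol above the complex of the two partners, with C5-H1 at 1.25 Å (bond order 0.67), O2-H9 at 1.01 Å (0.65), H1-C1 at 1.50 Å (0.26), H9-O9 at 1.41 Å (0.21).

Next look toward the product end, at the same four distances and bond orders, and at the energy relative to the starting complex. The calculation shows that at 97% of that stretch the energy is -3.5 kcal/mol, with C5-H1 at 1.11 Å (bond order 0.92), O2-H9 at 0.97 Å (0.79), H1-C1 at 2.07 Å (0.02), H9-O9 at 1.70 Å (0.08).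

That leaves the question about the pair of new bonds, the one to carbon and the one to oxygen. On the sequence the calculation says that along the path O2-H9 and C5-H1 change together.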